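`O=C1NC(=O)/C(=C/c2ccc([O:4][CH2:3][C:7](=[O:1])[NH:2][c:6]3ccc(Cl)cc3C(F)(F)F)cc2)S1`

C7 carries the carbonyl oxygen O1 and the methylene carbon C3, and N2 carries the hydrogen H2 and the ring carbon C6; these four neighbours are where to look when you ask what moves in this molecule: `O=C1NC(=O)/C(=C/c2ccc([O:4][CH2:3][C:7](=[O:1])[NH:2][c:6]3ccc(Cl)cc3C(F)(F)F)cc2)S1`.

What happens here is a turn about the bond from carbon to nitrogen in an N-aryl amide. Stand at C7 and look along the bond toward N2: O1 and C3 spread out on the near end, H2 and C6 on the far end. Behind C3 the chain runs through O4 to a benzene ring, which leads on through a carbon-carbon double bond to a sulfur-containing ring with two carbonyls. Behind C6 lies a second benzene ring, with a trifluoromethyl group on the carbon beside C6 and a chlorine opposite C6. OrbMol v2 (a neural network potential) yielded both geometries and energies.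

The drawing is the same for start and end, and it leaves several things open. Which neighbour on N2 faces O1 at each end? Does C7-N2 stretch on the way over, and does N2 stay flat? Do the groups beyond C3 and C6 stay put, or do they turn too? What does the passage cost, and do the two ends differ in energy?

Take the ends first. In the first minimum C6 stands on the side of O1, and in the second minimum H2 does. The torsion angle O1-C7-N2-H2 passes from about 180° through 71° in the transition state to about 5°. The torsion O1-C7-N2-C6 moves from about 0° through -65° in the transition state to about 170°. At the transition state C6 and H2 straddle the carbonyl plane and lean toward O1.

Now look at the bonds. C7-N2 goes from 1.37 Å in the first minimum to 1.44 Å at the saddle point and to 1.37 Å in the second minimum. C7-C3 is 1.53 Å in the first minimum, 1.51 Å at the transition state and 1.53 Å in the second minimum. At the transition state the total of the bond angles around N2 comes to about 345°; it is 360° in the first minimum and 359° in the second minimum.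

The neighbours join in. The group joined through C7-C3 turns as well. That group is the whole chain through O4 out to the sulfur-containing ring. The torsion angle O1-C7-C3-O4 moves from about -15° in the first minimum to 3° in the transition structure and to about 155° in the second minimum. N2-C6 turns as well on the way. That bond carries the ring with the chlorine and the trifluoromethyl group.

OrbMol v2 was fitted to ωB97M-V in def2-TZVPD. With the shapes in hand, turn to the energies. Gas-phase electronic energy is meant, measured from the starting minimum. The turn crosses a barrier of 14.6 kcal/mol. The path was traced from one starting conformer. The end lies at 0.7 kcal/mol against the start, which counts as level. Only one of the two paths over the top was computed.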